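The forecaster thought at once of two groups exchanging places between neighbouring carbons. I keep that thought and read the structures for myself.

The reactant is `C[NH:2][CH:7](C)[C:3](=O)[O:1]O`. The product is `C[NH:2][C:3](=O)[CH:7](C)[O:1]O`. In the reactant N2 is bonded to C7 and O1 is bonded to C3. In the product N2 is bonded to C3 and O1 is bonded to C7. That makes four changing bonds. C3-N2 forms. C7-O1 forms. C3-O1 breaks. C7-N2 breaks. The four reacting atoms C3, N2, C7 and O1 make a ring of four atoms at the transition state. Good. That much is fixed.

Now the reasoning of the forecaster. The forecaster pictured both migrating atoms bridging the carbon-carbon bond at once. It reasoned that a double migration in a ring of four atoms should be costly. The forecaster judged the exchange at C3 to be the easier part, since the amine nitrogen should attack a carbonyl carbon readily and the peroxide oxygen should depart from it readily. The forecaster expected the exchange at C7 to be the harder part, since that carbon would give up nitrogen and take up oxygen from the same side with no help from a pi system. The forecaster expected a product more stable than the reactant, and it thought that this would pull the transition state toward the reactant side. The forecaster concluded that the four-centre character should keep the transition state central. For both partial bonds at C7 it expected stretched distances, and it expected the barrier to be a costly one.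

I turn to the geometry. The saddle point of the calculation shows 1.46 Å for C3-N2 and 2.27 Å for C7-O1 and 1.57 Å for C3-O1 and 2.25 Å for C7-N2 at the transition state. I note the two bonds at O1: C3-O1 at the transition state, 1.57 Å, is shorter than C7-O1, 2.27 Å.

Next I ask how far each bond has changed. A word on definitions: charges are IAO charges and bond orders are Wiberg bond orders in the IAO basis, at B3LYP-D3(BJ)/def2-SVP on the data set's geometries. On the two forming bonds: C3-N2 has made 71% of its change in bond order at the transition state, and C7-O1 has made 21% of its change in bond order. On the two breaking bonds: C3-O1 has made 40% of its change in bond order, and C7-N2 has made 69% of its change in bond order. Over the whole ring, the four forming and breaking bonds have made 50% of their change in bond order on average. The calculation also gives a synchronicity of 0.74 at the transition state.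

Now I need energies. The convention is this: energies are given in electronic energy at B3LYP-D3/TZVP in the gas phase, unless something else is named, and a barrier is counted from the reactant as the data set optimised it on its own. Bond orders and charges are ours, at B3LYP-D3(BJ)/def2-SVP on the geometries of the RGD1 data set; the energies are that set's own, at B3LYP-D3/TZVP; the set assigned the saddle point to this reaction with a trained classifier, and it reports no path followed from it at a DFT level. For the forward direction the calculation gives a barrier of 74.0 kcal/mol in electronic energy at B3LYP-D3/TZVP in the gas phase (above the reactant as the data set optimised it on its own). Between the two sides the calculation gives a -5.8 kcal/mol reaction energy in electronic energy at B3LYP-D3/TZVP in the gas phase (between the molecules of the two sides, each as the data set optimised it on its own). For the way back the calculation gives a reverse barrier in electronic energy at B3LYP-D3/TZVP in the gas phase (above the product as the data set optimised it on its own) that comes to 79.8 kcal/mol.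

I go through the items one at a time. On the position of the transition state: the blind forecast that the transition state would be central holds: the transition state is central. On the forming bond at C7: the blind forecast of 2.10 Å for C7-O1 at the transition state was 0.17 Å too short. On the breaking bond at C7: the forecast of 2.05 Å for C7-N2 was 0.20 Å too short. On the barrier: the blind forecast of 48.0 kcal/mol for the barrier in electronic energy at B3LYP-D3/TZVP in the gas phase (above the reactant as the data set optimised it on its own) was 26.0 kcal/mol too low.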